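The bonds to make and break, named by atom label, come straight from the drawn reaction: `F[C:7]([CH:3]=[CH2:5])=[CH2:4].O=C1C=C(F)C(=O)[CH:1]=[CH:6]1>>O=C1C=C(F)C(=O)[C@@H:1]2[CH2:5][CH:3]=[C:7](F)[CH2:4][C@H:6]12`. The step drawn here, read from left to right, is a Diels-Alder reaction.

Two bonds form: C5-C1 and C4-C6. No bond breaks outright. C5-C3, C7-C4 and C1-C6 each drop to a single bond, and C3-C7 rises to a double bond.

One molecule is a fluorobutadiene. Its chain of four carbons runs C4, C7, C3, C5, with the double bonds at the two ends of the chain. C4 and C5 are methylene carbons, each with two hydrogens. C3 carries one hydrogen, and C7 carries the fluorine, so C4 stands next to the fluorinated carbon and C5 stands one carbon further away.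

The other molecule is a para-benzoquinone with one fluorine on its six-membered ring. Two carbonyl groups face each other across that ring, and two carbon-carbon double bonds link them. The one that reacts is C1-C6, where each carbon carries one hydrogen and is joined to a carbonyl carbon. The second double bond holds the fluorine, has no labelled atoms and stays as drawn. Its fluorinated carbon is bonded to the carbonyl carbon attached to C1, so the two ends of C1-C6 differ.

New in the product is a six-membered carbon ring, fused to the old ring along C1-C6. Its one double bond is C3-C7, with the fluorine still on C7, and C1 and C6 are now stereocentres, each with one hydrogen.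

The transition state is endo, with the reacting atoms in a ring of six atoms.

On geometries from B3LYP-D3(BJ)/def2-SVP throughout: electronic energies in the gas phase, with barriers from the separated molecules. From B3LYP-D3(BJ)/def2-SVP to B3LYP-D3(BJ)/def2-TZVP this step's barrier goes from 7.8 kcal/mol to 11.6 kcal/mol: by +3.8 kcal/mol. That move has a median of +4.1 kcal/mol in its class (3,831 steps computed alike) and runs from +3.3 kcal/mol to +5.1 kcal/mol in eight of ten: this step lies inside that span. What to allow for on a next step of this class computed alike: 1.0 kcal/mol around the barrier at B3LYP-D3(BJ)/def2-SVP with the class's median added, as in eight of ten or more of these steps. For this step the sum is 11.9 kcal/mol and the barrier at B3LYP-D3(BJ)/def2-TZVP 11.6 kcal/mol: 0.3 kcal/mol apart, within the allowance.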